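What exactly is on the page? The step as drawn is `c1cc([C:8]2=[CH:4][C@@H:2]3O[C@H:5]2[CH:6]=[CH:9]3)co1>>[CH:9]#[CH:6].c1cc(-[c:8]2[cH:5]o[cH:2][cH:4]2)co1`. Read the left side atom by atom. C2 and C5 are the bridgeheads, and each carries the bridging oxygen. C2, C4, C8, C5 and that oxygen form a five-membered ring, and C8 bears a furan ring. C6 and C9 make up the two-carbon bridge, with C6 on C5 and C9 on C2. Which bonds have to go? C5-C6 and C2-C9 must break, and C6 and C9 leave as the alkyne.

The step drawn here, read from left to right, is a retro-Diels-Alder loss of an alkyne from a 7-oxanorbornadiene to a furan.

What could be argued from the drawing alone? The forecaster reasoned that opening the bicycle and creating a furan would drive the fragmentation. It argued that giving up two strong sigma bonds for two extra pi bonds should oppose this. It concluded that the balance would fall on the uphill side. The forecaster reasoned that the oxygen bridge would weaken the neighbouring carbon-carbon bonds, so that the step should be eased. It expected the furan ring on C8 to stabilise the transition structure through delocalization.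

A height means nothing until its terms are fixed. Barriers are counted from the reactant at its lowest located minimum; unless something else is named they are given in electronic energy, in the gas phase, at ωB97M-V/def2-TZVP//B3LYP-D3(BJ)/def2-SVP.

So how high is the climb? The calculation arrives at a barrier in electronic energy above the reactant at its lowest located minimum at ωB97M-V/def2-TZVP//B3LYP-D3(BJ)/def2-SVP in the gas phase that comes to 42.9 kcal/mol. The blind forecast of 27.0 kcal/mol for the barrier in electronic energy above the reactant at its lowest located minimum at ωB97M-V/def2-TZVP//B3LYP-D3(BJ)/def2-SVP in the gas phase came out 15.9 kcal/mol too low.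

Can the count begin elsewhere? The minimum at the reactant end of the path is a start of its own, and from there the computed path shows a barrier in electronic energy above the minimum at the reactant end of the path at ωB97M-V/def2-TZVP//B3LYP-D3(BJ)/def2-SVP in the gas phase that comes to 41.5 kcal/mol.

How much hangs on the method? Keeping the structures of the saddle point and of the minima on both sides as B3LYP-D3(BJ)/def2-SVP gave them, the barrier in electronic energy above the reactant at its lowest located minimum in the gas phase is 38.1 kcal/mol at B3LYP-D3(BJ)/def2-SVP, 40.3 kcal/mol at B3LYP/6-31G(d), 36.7 kcal/mol at B3LYP-D3(BJ)/def2-TZVP, 44.5 kcal/mol at ωB97X-D/def2-SVP and 42.9 kcal/mol at ωB97M-V/def2-TZVP.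

What does each change amount to, taken singly? Set against B3LYP-D3(BJ)/def2-SVP, B3LYP/6-31G(d)//B3LYP-D3(BJ)/def2-SVP raises the barrier, counted from the reactant at its lowest located minimum, by 2.3 kcal/mol, both in electronic energy in the gas phase. Next, set against B3LYP-D3(BJ)/def2-SVP, B3LYP-D3(BJ)/def2-TZVP//B3LYP-D3(BJ)/def2-SVP lowers the barrier, counted from the reactant at its lowest located minimum, by 1.4 kcal/mol, both in electronic energy in the gas phase. Finally, set against B3LYP-D3(BJ)/def2-SVP, ωB97X-D/def2-SVP//B3LYP-D3(BJ)/def2-SVP raises the barrier, counted from the reactant at its lowest located minimum, by 6.4 kcal/mol, both in electronic energy in the gas phase.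

That leaves the question of where the step leads. The path closes with a 13.0 kcal/mol reaction energy in electronic energy between the minima at the two ends of the path at ωB97M-V/def2-TZVP//B3LYP-D3(BJ)/def2-SVP in the gas phase. The same two ends carry an 11.2 kcal/mol reaction energy in electronic energy between the minima at the two ends of the path at B3LYP-D3(BJ)/def2-SVP in the gas phase. The two sides show a 17.1 kcal/mol reaction energy in electronic energy between the separate, relaxed molecules of the two sides at ωB97M-V/def2-TZVP//B3LYP-D3(BJ)/def2-SVP in the gas phase. The blind forecast of 4.0 kcal/mol for the reaction energy in electronic energy between the separate, relaxed molecules of the two sides at ωB97M-V/def2-TZVP//B3LYP-D3(BJ)/def2-SVP in the gas phase came out 13.1 kcal/mol too low.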